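`COc1ccc(/[CH:8]=[CH:1]/[CH2:4][O:7][C:2](C(F)(F)F)=[NH:6])cc1`

The bonds to be made and broken, N6-C8 and O7-C4, stand in the reaction `COc1ccc(/[CH:8]=[CH:1]/[CH2:4][O:7][C:2](C(F)(F)F)=[NH:6])cc1>>COc1ccc([C@H:8]([CH:1]=[CH2:4])[NH:6][C:2](C(F)(F)F)=[O:7])cc1`. As drawn, from left to right, this step is a [3,3]-sigmatropic rearrangement of an allylic imidate to an amide (the Overman type). In the reactant a benzene ring carries a methoxy group and, para to it, the alkene carbon C8, which also bears one hydrogen. C8 is joined by a double bond, drawn trans, to C1, which bears one hydrogen and links to the methylene carbon C4. C4 holds two hydrogens and the oxygen O7. O7 leads to the imidate carbon C2, and C2 bears the trifluoromethyl group and a double bond to N6. N6 carries one hydrogen and no other substituent, so it is the terminal atom of the chain. The aryl ring stands on C8 and the trifluoromethyl group on C2; the atoms of these two groups lie outside the reacting set. No atom enters or leaves, so reactant and product are isomers, and the six atoms N6, C2, O7, C4, C1 and C8 carry every change. N6-C8 forms and O7-C4 breaks. C2-O7 rises to a double bond, C4-C1 rises to a double bond, N6-C2 drops to a single bond and C1-C8 drops to a single bond. At the saddle point these reacting atoms form a ring of six atoms in a chair shape. The product `[CH2:4]=[CH:1][C@H:8]([NH:6][C:2](=[O:7])C(F)(F)F)c1ccc(OC)cc1` is a secondary amide: N6 now bears C8, its hydrogen and the carbonyl carbon C2, with O7 as the carbonyl oxygen. C8 is a new stereocentre, drawn as one configuration, holding the aryl ring, a hydrogen, N6 and a vinyl group whose terminal methylene is C4. Electronic energies in the gas phase, barriers from the reactant at its lowest located minimum; both levels on geometries from B3LYP-D3(BJ)/def2-SVP. At M06-2X/def2-TZVP this step's barrier is 37.9 kcal/mol, at ωB97M-V/def2-TZVP 35.0 kcal/mol: a move by -2.9 kcal/mol. In its class, 85 steps computed alike, the same change comes to -2.1 kcal/mol in the median and to between -3.0 kcal/mol and -1.4 kcal/mol in eight of ten: this step lies inside that span. For a next step of this class computed alike: add the class's median to the barrier at M06-2X/def2-TZVP and allow for 0.9 kcal/mol: in eight of ten or more of these steps the sum lay that near the barrier at ωB97M-V/def2-TZVP. For this step too the sum came within the allowance: 35.8 kcal/mol, 0.8 kcal/mol from its barrier at ωB97M-V/def2-TZVP; taken as it is, the barrier at M06-2X/def2-TZVP misses that at ωB97M-V/def2-TZVP by 2.9 kcal/mol; this step is itself among the 85 steps counted.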